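`CO[B:8](OC)[CH2:7][C:9](C)=[O:3]`

Two methoxy groups sit on boron B8 in `CO[B:8](OC)[CH2:7][C:9](C)=[O:3]`, and the third substituent on B8 is the methylene carbon C7. C7 carries two hydrogens and is bonded to the carbonyl carbon C9, which bears a methyl group and a double bond to O3. The step as drawn is `CO[B:8](OC)[CH2:7][C:9](C)=[O:3]>>CO[B:8](OC)[O:3][C:9](C)=[CH2:7]`. The step drawn here, read from left to right, is a 1,3-shift of boron from carbon to oxygen in an alpha-boryl ketone.

The reactant holds three oxygens: two are methoxy oxygens on B8, and O3 is the carbonyl oxygen. The reacting atoms make a chain of four, B8, C7, C9 and O3, with C7 and C9 as its two inner atoms and with B8 and O3 at its ends. In the reactant, O3 is bonded to C9 alone, and B8 has one carbon and two oxygens as neighbours. Neither structure as drawn contains a ring, and neither carries a formal charge. Four bonds change along the chain. B8-O3 forms, and B8-C7 breaks. C7-C9, a single bond in the reactant, rises to a double bond. C9-O3 drops to a single bond. The methyl group on C9, the two hydrogens on C7 and both methoxy groups on B8 stand unchanged on the two sides of the arrow. The product `CO[B:8](OC)[O:3][C:9](C)=[CH2:7]` has the new bond from B8 to O3, which leaves B8 bonded to three oxygens, and a new carbon-carbon double bond that ends in C7 as a methylene end, while C9 bears O3, the methyl group and C7.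

Gas phase, electronic energies, barriers from the reactant at its lowest located minimum; the geometries come from B3LYP-D3(BJ)/def2-SVP. This step's barrier is 26.7 kcal/mol at M06-2X/def2-TZVP and 27.2 kcal/mol at ωB97M-V/def2-TZVP: it moves by +0.5 kcal/mol. The class's own record, 50 steps computed alike: a median move of +0.5 kcal/mol, eight of ten from +0.1 kcal/mol to +1.0 kcal/mol: this step lies inside that span. A small median move, +0.5 kcal/mol: what counts on a next step of this class computed alike is the allowance, 0.5 kcal/mol around the barrier at M06-2X/def2-TZVP with the median added: it held in eight of ten or more of these steps. For this step the sum is 27.2 kcal/mol and the barrier at ωB97M-V/def2-TZVP 27.2 kcal/mol: 0.0 kcal/mol apart, within the allowance; taken as it is, the barrier at M06-2X/def2-TZVP misses that at ωB97M-V/def2-TZVP by 0.5 kcal/mol; this step is itself among the 50 steps counted.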